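The forecaster had the drawn structures, the bonds that change, the level and the medium, and it had no number of the calculation. The reaction before it was `[BH3-:9][NH3+:5].FC(F)(F)[C:3](c1ccccn1)=[O:1]>>[BH2:9][NH2:5].FC(F)(F)[C@H:3](c1ccccn1)[OH:1]`. As drawn, from left to right, this step is a transfer of two hydrogens from an amine borane to a carbonyl group. Partner A is `[BH3-:9][NH3+:5]`, which bears B9, N5, H5 and H9, and partner B is `[O:1]=[C:3](c1ccccn1)C(F)(F)F`, which bears O1 and C3.

What do the structures show? On the left, B9 and N5 are joined, B9 bears H9 and N5 bears H5. The carbon C3 is double bonded to O1 and carries a trifluoromethyl group and a pyridine ring. On the right, the former H9 stands on C3 and the former H5 stands on O1, and C3 has become a stereocentre. Four bonds change as drawn: H5-O1 and H9-C3 form, while H5-N5 and B9-H9 break. C3-O1 drops to a single bond.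

What could be reasoned from that alone? The forecaster reasoned that the trifluoromethyl group on C3 would make that carbon unusually electrophilic. It expected the pyridine ring to add further withdrawal. It thought that both groups would push the barrier well below that of a plain dialkyl ketone. The forecaster thought the step strongly downhill because strong carbon-hydrogen and oxygen-hydrogen bonds would replace weak polar bonds of hydrogen to boron and nitrogen. It concluded that such an exothermic step with an activated carbonyl should have an early transition state. It pictured the boron-hydrogen bond as stretched and the oxygen-hydrogen bond as partly formed, with the proton still held mostly by nitrogen. From this it guessed a barrier and a length for each of these two bonds.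

How high is the climb? The level is ωB97M-V/def2-TZVP//B3LYP-D3(BJ)/def2-SVP in the gas phase and the energies are given in electronic energy, unless something else is named; a barrier is counted from the separated molecules. The step as a whole carries a reaction energy of -32.0 kcal/mol in electronic energy between the separate, relaxed molecules of the two sides at ωB97M-V/def2-TZVP//B3LYP-D3(BJ)/def2-SVP in the gas phase. The first figure for the climb is a 10.4 kcal/mol barrier in electronic energy above the complex of the two partners at ωB97M-V/def2-TZVP//B3LYP-D3(BJ)/def2-SVP in the gas phase. The second is a 1.5 kcal/mol barrier in electronic energy above the separated molecules at ωB97M-V/def2-TZVP//B3LYP-D3(BJ)/def2-SVP in the gas phase. The blind forecast of 14.0 kcal/mol for the barrier in electronic energy above the separated molecules at ωB97M-V/def2-TZVP//B3LYP-D3(BJ)/def2-SVP in the gas phase was 12.5 kcal/mol too high.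

What does reaching the saddle point cost each partner? The electronic distortion energy of partner B at B3LYP-D3(BJ)/def2-SVP in the gas phase, 13.9 kcal/mol, is smaller than that of partner A, 15.2 kcal/mol. Against these costs stands an electronic interaction energy of -33.8 kcal/mol between the two distorted partners at the transition state at B3LYP-D3(BJ)/def2-SVP in the gas phase.

Now the geometry of the saddle point, beginning at boron. The path opens with B9-H9 at 1.23 Å at the reactant end of the path and comes to B9-H9 at 1.35 Å at the transition state. The forecast of 1.40 Å for B9-H9 was 0.05 Å too long, which counts as a hit. At the oxygen, the optimised structure has H5-O1 at 1.45 Å. The forecast of 1.45 Å for H5-O1 was exactly right, which counts as a hit. The remaining pair shows H9-C3 at 1.43 Å and H5-N5 at 1.11 Å.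

Which pair of frontier orbitals lies closer? The gap from the HOMO of partner B to the LUMO of partner A at B3LYP-D3(BJ)/def2-SVP, 7.6 eV, is larger than the gap from the HOMO of partner A to the LUMO of partner B at B3LYP-D3(BJ)/def2-SVP, 4.7 eV.

Where does the charge go? The bond orders are of Wiberg's kind, in the IAO basis and the charges are IAO charges, at B3LYP-D3(BJ)/def2-SVP. Between the two molecules, partner A has given up 0.31 e of charge at the transition state, and partner B has taken up 0.31 e of charge at the transition state. The atom O1 opens with a charge of -0.38 e on O1 at the reactant end of the path and comes to a charge of -0.53 e on O1 at the transition state. For B9 the path holds a charge of -0.34 e on B9 at the reactant end of the path and then a charge of -0.16 e on B9 at the transition state.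

How far have the four bonds come at the saddle point? B9-H9 stands at 45% of its change in bond order, and H9-C3 stands at 41% of its change in bond order. For the other hydrogen, H5-N5 stands at 24% of its change in bond order, and H5-O1 stands at 24% of its change in bond order. On average the four forming and breaking bonds stand at 34% of their change in bond order. The blind forecast that the transition state would be early holds: the transition state is early.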